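Look at the two alkenes as drawn, and at what sits on the reacting atoms. In `C[C:9]1=[CH:6]CCC1=O` and `COC(=O)[C:9]1=[CH:6]CCC1=O` the ring double bond joins C9 to C6. C6 carries a hydrogen. C9 stands next to the ring ketone and carries the group you are asked about: a methyl group in one member, a methoxycarbonyl group in the other. The partner in both is `[O-:3][N+:1]#[C:8]Br`, with bromine on C8 and oxygen O3 on N1. What has to happen? C8-C9 forms, O3-C6 forms, C8-N1 drops to a double bond, and C9-C6 drops to a single bond. The one change in the structure therefore sits directly on an atom that gains a bond.

What would you expect from the drawings alone? The forecaster reasoned that the ester group would act as a second conjugating acceptor on C9. It reasoned that this group would lower the empty orbital of the alkene and spread any negative charge gathering on C9. The forecaster thought the methyl group would offer no such help. The forecaster assumed that making the quaternary carbon would cost both members alike. The forecaster concluded that the methoxycarbonyl member would have the lower barrier and put a figure on the gap.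

Unless something else is named, an energy here is an electronic energy at ωB97M-V/def2-TZVP on geometries from B3LYP-D3(BJ)/def2-SVP in the gas phase, and a barrier is counted from the separated molecules. On the direction of the effect, the blind forecast that the methoxycarbonyl member would have the lower barrier holds: the barrier in electronic energy above the separated molecules at ωB97M-V/def2-TZVP//B3LYP-D3(BJ)/def2-SVP in the gas phase for the methyl member, 9.9 kcal/mol, is higher than that for the methoxycarbonyl member, 7.0 kcal/mol. The blind forecast of 2.0 kcal/mol for the gap by which the methoxycarbonyl member would lie below the other, both barriers taken in electronic energy above the separated molecules at ωB97M-V/def2-TZVP//B3LYP-D3(BJ)/def2-SVP in the gas phase, came out 0.9 kcal/mol too small, which counts as a hit. Set the two members side by side and the barrier in electronic energy above the separated molecules at ωB97M-V/def2-TZVP//B3LYP-D3(BJ)/def2-SVP in the gas phase of the methoxycarbonyl member lies 2.9 kcal/mol below that of the methyl member.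

Now you look inside each transition state, and you need the terms for that: by bond order is meant the Wiberg bond order in the IAO basis, by charge the IAO charge, at B3LYP-D3(BJ)/def2-SVP. In the calculation, the transition state is early in both members. Take the bonds one at a time. Begin with C8-C9, the new bond at the atom that bears the group. The two members are about the same in the C8-C9 distance, the charge on C8 and the charge on O3, all at the transition state. Then comes O3-C6, the new bond at the neighbouring carbon. Here the optimised structures give this: O3-C6 at the transition state of the methyl member, 2.28 Å, is longer than that bond at the transition state of the methoxycarbonyl member, 2.18 Å.

What about the two carbons of the old double bond? The charge on C9 at the transition state of the methyl member, -0.05 e, is more positive than that at the transition state of the methoxycarbonyl member, -0.14 e, and the charge on C6 at the transition state of the methoxycarbonyl member, -0.02 e, is more positive than that at the transition state of the methyl member, -0.07 e. Where does the step end? The reaction energy in electronic energy between the separate, relaxed molecules of the two sides at ωB97M-V/def2-TZVP//B3LYP-D3(BJ)/def2-SVP in the gas phase for the methyl member, -52.5 kcal/mol, and that for the methoxycarbonyl member, -51.8 kcal/mol, are about the same.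

And does the barrier go along with the O3-C6 distance at the transition state?

In this pair the lower barrier in electronic energy above the separated molecules at ωB97M-V/def2-TZVP//B3LYP-D3(BJ)/def2-SVP in the gas phase goes with the shorter O3-C6 distance at the transition state.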